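Look at the drawing first: `C[SiH:9](C)[C:7](c1ccco1)=[O:6]>>C[SiH:9](C)[O:6][C:7]c1ccco1`. C7 carries three things: the carbonyl oxygen O6, a furan ring joined through the ring carbon next to the ring oxygen, and the silicon Si9. Si9 in turn bears two methyl groups and one hydrogen. What has to change? The Si9-C7 bond breaks, and the new Si9-O6 bond forms. C7-O6 drops to a single bond. In the product, C7 is bonded to O6 and the ring alone. As drawn, from left to right, this step is a 1,2-shift of silicon from carbon to oxygen in an acylsilane.

Before you see any energy, ask what you would guess from these structures. The forecaster reasoned that turning a carbonyl into a carbene is expensive, so the step should stay uphill despite a strong silicon-oxygen bond. The forecaster expected the oxygen and the furan ring on the carbene carbon to stabilise it, and that should trim the cost. The forecaster pictured silicon bridging carbon and oxygen, a geometry that silicon should tolerate well.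

Before you quote anything, fix the convention: unless something else is named, an energy here is an electronic energy at ωB97M-V/def2-TZVP on geometries from B3LYP-D3(BJ)/def2-SVP in the gas phase, and a barrier is counted from the reactant at its lowest located minimum. How high is the climb, then? The calculation gives a 29.3 kcal/mol barrier in electronic energy above the reactant at its lowest located minimum at ωB97M-V/def2-TZVP//B3LYP-D3(BJ)/def2-SVP in the gas phase. The blind forecast of 30.0 kcal/mol for the barrier in electronic energy above the reactant at its lowest located minimum at ωB97M-V/def2-TZVP//B3LYP-D3(BJ)/def2-SVP in the gas phase was 0.7 kcal/mol too high, which counts as a hit.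

From where else can you count? The minimum at the reactant end of the path is a starting point of its own, and from it you read a 28.4 kcal/mol barrier in electronic energy above the minimum at the reactant end of the path at ωB97M-V/def2-TZVP//B3LYP-D3(BJ)/def2-SVP in the gas phase.

Now keep the geometries and change the level. The barrier in electronic energy above the reactant at its lowest located minimum in the gas phase, always with the saddle point and the minima on both sides as optimised at B3LYP-D3(BJ)/def2-SVP, comes to 36.2 kcal/mol at B3LYP-D3(BJ)/def2-SVP, 31.9 kcal/mol at B3LYP-D3(BJ)/def2-TZVP, 29.5 kcal/mol at M06-2X/def2-TZVP, 36.3 kcal/mol at ωB97X-D/def2-SVP and 29.3 kcal/mol at ωB97M-V/def2-TZVP. Take the shifts one at a time, beginning with the basis set. Going from B3LYP-D3(BJ)/def2-SVP to B3LYP-D3(BJ)/def2-TZVP//B3LYP-D3(BJ)/def2-SVP, in electronic energy in the gas phase, lowers the barrier, counted from the reactant at its lowest located minimum, by 4.3 kcal/mol. Next comes a change of both functional and basis set: going from B3LYP-D3(BJ)/def2-SVP to M06-2X/def2-TZVP//B3LYP-D3(BJ)/def2-SVP, in electronic energy in the gas phase, lowers the barrier, counted from the reactant at its lowest located minimum, by 6.7 kcal/mol. Then change the functional alone. Going from B3LYP-D3(BJ)/def2-SVP to ωB97X-D/def2-SVP//B3LYP-D3(BJ)/def2-SVP, in electronic energy in the gas phase, moves the barrier, counted from the reactant at its lowest located minimum, by 0.1 kcal/mol, which counts as about the same.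

What does a continuum medium do? Going from the gas phase to a conductor-like polarizable continuum model of acetonitrile at B3LYP-D3(BJ)/def2-SVP, in electronic energy, moves the barrier, counted from the reactant at its lowest located minimum, by 0.3 kcal/mol, which counts as about the same, and going from the gas phase to the SMD (solvation model based on density) continuum model of acetonitrile at B3LYP-D3(BJ)/def2-SVP, in electronic energy, moves the barrier, counted from the reactant at its lowest located minimum, by 0.1 kcal/mol, which counts as about the same. Next, going from the gas phase to a conductor-like polarizable continuum model of toluene at B3LYP-D3(BJ)/def2-SVP, in electronic energy, moves the barrier, counted from the reactant at its lowest located minimum, by 0.2 kcal/mol, which counts as about the same, and going from the gas phase to the SMD (solvation model based on density) continuum model of toluene at B3LYP-D3(BJ)/def2-SVP, in electronic energy, moves the barrier, counted from the reactant at its lowest located minimum, by 0.1 kcal/mol, which counts as about the same.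

Where does the step lead, finally? The path ends with a reaction energy in electronic energy between the minima at the two ends of the path at B3LYP-D3(BJ)/def2-SVP in the gas phase that comes to 27.2 kcal/mol. It also carries a reaction energy in electronic energy between the minima at the two ends of the path at ωB97M-V/def2-TZVP//B3LYP-D3(BJ)/def2-SVP in the gas phase that comes to 21.1 kcal/mol. The separate molecules show a reaction energy in electronic energy between the separate, relaxed molecules of the two sides at ωB97M-V/def2-TZVP//B3LYP-D3(BJ)/def2-SVP in the gas phase that comes to 22.0 kcal/mol. The blind forecast of 18.0 kcal/mol for the reaction energy in electronic energy between the separate, relaxed molecules of the two sides at ωB97M-V/def2-TZVP//B3LYP-D3(BJ)/def2-SVP in the gas phase was 4.0 kcal/mol too low.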